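Question: for this loss of carbon dioxide from a six-membered ring, how far along its path does the saddle point lie, and does the step go with the steps of its class?

As drawn in `COC[C@@H:1]1[CH:9]=[CH:8][CH2:3][O:5][C:2]1=O>>COC/[CH:1]=[CH:9]\[CH:8]=[CH2:3].O=[C:2]=[O:5]`, C1 bears a methoxymethyl group and one hydrogen, is a stereocentre, and is bonded to C2 and C9 in the ring. C2 is the carbonyl carbon of the ester group, with a doubly bonded oxygen outside the ring and O5 inside it. O5 links C2 to C3. C3 is a methylene carbon with two hydrogens and no other group. C9 and C8 each bear one hydrogen and are joined by the ring's double bond. The methoxy oxygen stands one methylene away from C1, and none of its bonds changes.

The step drawn here, read from left to right, is a retro-hetero-Diels-Alder loss of carbon dioxide from a 3,6-dihydro-2-pyranone to a diene.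

The reactant `COC[C@@H:1]1[CH:9]=[CH:8][CH2:3][O:5][C:2]1=O` is a six-membered ring of five carbons and one oxygen, with the ester group built into it. Two bonds break and none forms. C1-C2 breaks, which detaches the carbonyl carbon from the carbon that bears the methoxymethyl group. C3-O5 breaks, which detaches the ring oxygen from the methylene carbon. C2 leaves with its two oxygens as carbon dioxide `O=[C:2]=[O:5]`, and O5-C2 rises to a double bond. In the chain of four carbons that stays behind, C1-C9 rises to a double bond, C8-C3 rises to a double bond, and C9-C8 drops to a single bond. The open-chain diene `[CH2:3]=[CH:8]/[CH:9]=[CH:1]\COC` has C1, C9, C8 and C3 in a row. Its C3 terminus is a methylene end, and its C1 terminus carries the methoxymethyl group and one hydrogen. C1 is no longer a stereocentre, and across the new double bond at C1 the methoxymethyl group and C8 are drawn cis.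

Energies are electronic, at B3LYP-D3(BJ)/def2-SVP in the gas phase, counted from the minimum at the reactant end of the path; how far a bond has come means the share made of its change in Wiberg bond order between the path's two ends. 42.5 kcal/mol is the barrier, -1.9 kcal/mol the reaction energy. The saddle point has C1-C2 at 1.77 Å (bond order 0.62) and C3-O5 at 2.19 Å (bond order 0.29). On the mean the two breaking bonds have come 52% of their way at the saddle point; the 409 steps of its class computed alike show a median of 53%, eight of ten between 50% and 56%: this step lies inside that span. These steps split at their median reaction energy, -0.4 kcal/mol: the half with the lower reaction energies has its saddle points at a median of 53%, the other half at 54%: within a point of each other: in this class the two halves do not part; this step is of the half with the lower reaction energies. From class to class: of the 87 classes computed alike, the third whose median reaction energies are the most downhill (-107.9 kcal/mol to -31.5 kcal/mol) has its classes' saddle points at a median of 27%, the middle third 39%, the third at the uphill end (-9.5 kcal/mol to +39.7 kcal/mol) 51%; this step's class, at -0.4 kcal/mol, is of the last third; for related steps textbooks know this direction, the more downhill the earlier the saddle point, as the Hammond postulate. In 0 of every 100 steps of this step's class the bond that stands in C1-C2's place is further along at the saddle point than the one in C3-O5's, in 100 the other way round; in 0 the two are level or no call can be made; in this step C3-O5 is the further along. A next step of this step's class has 3 points to allow for around the class's median: eight of ten or more of its steps keep within that.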